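I start with the bonds in `CO[C:1](=[O:2])[CH-:9][N+:5]#[C:6]c1ccc([N+](=O)[O-])cc1>>CO[c:1]1[o:2][c:6](-c2ccc([N+](=O)[O-])cc2)[n:5][cH:9]1`. One bond has to form: C6-O2. It joins the carbonyl oxygen O2 to C6, the carbon that carries the nitrophenyl ring. No pair of atoms loses its bond altogether. Three drawn bonds change their order instead. C9-C1 rises to a double bond. C1-O2 drops to a single bond. C6-N5 drops from a triple to a double bond. The reactant has a formal negative charge on C9 and a formal positive charge on N5, and the drawn product has neither. The product carries a five-membered ring.

The step drawn here, read from left to right, is a ring closure of a C-acyl nitrile ylide to an oxazole.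

Now the open questions. How high is the barrier of this one saddle point? Which kind of energy am I quoting when I name it? How far does the number move from one kind to the next? And how far from one level to the next?

I fix my terms now: the setting, unless another is named: electronic energy, ωB97M-V/def2-TZVP//B3LYP-D3(BJ)/def2-SVP, the gas phase, with a barrier measured from the reactant at its lowest located minimum. On that footing the calculation finds a barrier of 4.7 kcal/mol above the reactant at its lowest located minimum, in electronic energy at ωB97M-V/def2-TZVP//B3LYP-D3(BJ)/def2-SVP in the gas phase.

I go through the kinds of energy in turn. Zero-point energy comes in, and I reach a barrier of 4.6 kcal/mol above the reactant at its lowest located minimum, in electronic energy with zero-point energy at ωB97M-V/def2-TZVP//B3LYP-D3(BJ)/def2-SVP in the gas phase. I check the same step at the geometry's own level: at B3LYP-D3(BJ)/def2-SVP in the gas phase, electronic energy with zero-point energy in place of electronic energy moves the barrier, counted from the reactant at its lowest located minimum, by 0.1 kcal/mol: the two values count as about the same.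

The enthalpy of activation is the enthalpy of the saddle point minus that of the reactant: the electronic energy plus the zero-point energy, the thermal terms and the pressure-volume term. Here I get a barrier of 4.0 kcal/mol above the reactant at its lowest located minimum, in enthalpy at ωB97M-V/def2-TZVP//B3LYP-D3(BJ)/def2-SVP in the gas phase. Again I look at the geometry's own level: at B3LYP-D3(BJ)/def2-SVP in the gas phase, enthalpy in place of electronic energy moves the barrier, counted from the reactant at its lowest located minimum, by 0.7 kcal/mol: the two values count as about the same.

The harmonic treatment brings a barrier of 6.2 kcal/mol above the reactant at its lowest located minimum, in free energy (harmonic, 1 atm) at ωB97M-V/def2-TZVP//B3LYP-D3(BJ)/def2-SVP in the gas phase. The companion check reads like this: at B3LYP-D3(BJ)/def2-SVP in the gas phase, free energy (harmonic, 1 atm) in place of electronic energy raises the barrier, counted from the reactant at its lowest located minimum, by 1.5 kcal/mol. I treat the low modes separately and arrive at a barrier of 5.6 kcal/mol above the reactant at its lowest located minimum, in free energy (low modes after Grimme, 1 atm) at ωB97M-V/def2-TZVP//B3LYP-D3(BJ)/def2-SVP in the gas phase.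

One choice remains, the standard state. For the harmonic case I now have a barrier of 6.2 kcal/mol above the reactant at its lowest located minimum, in free energy (harmonic, 1 M) at ωB97M-V/def2-TZVP//B3LYP-D3(BJ)/def2-SVP in the gas phase. For the low-mode case I have a barrier of 5.6 kcal/mol above the reactant at its lowest located minimum, in free energy (low modes after Grimme, 1 M) at ωB97M-V/def2-TZVP//B3LYP-D3(BJ)/def2-SVP in the gas phase.

That closes the kinds of energy. I keep the geometries and change the level. On the geometries optimised at B3LYP-D3(BJ)/def2-SVP, the saddle point's and those of the minima on both sides, the barrier in electronic energy above the reactant at its lowest located minimum in the gas phase comes to 5.6 kcal/mol at B3LYP-D3(BJ)/def2-SVP, 6.2 kcal/mol at B3LYP-D3(BJ)/def2-TZVP, 7.8 kcal/mol at M06-2X/def2-TZVP, 5.7 kcal/mol at PBE0-D3(BJ)/def2-SVP and 4.7 kcal/mol at ωB97M-V/def2-TZVP.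

I take each move on its own. The basis set goes first: going from B3LYP-D3(BJ)/def2-SVP to B3LYP-D3(BJ)/def2-TZVP//B3LYP-D3(BJ)/def2-SVP, in electronic energy in the gas phase, moves the barrier, counted from the reactant at its lowest located minimum, by 0.6 kcal/mol: the two values count as about the same. I switch the functional next: going from B3LYP-D3(BJ)/def2-SVP to M06-2X/def2-TZVP//B3LYP-D3(BJ)/def2-SVP, in electronic energy in the gas phase, raises the barrier, counted from the reactant at its lowest located minimum, by 2.2 kcal/mol. One more switch remains: going from B3LYP-D3(BJ)/def2-SVP to PBE0-D3(BJ)/def2-SVP//B3LYP-D3(BJ)/def2-SVP, in electronic energy in the gas phase, moves the barrier, counted from the reactant at its lowest located minimum, by 0.1 kcal/mol: the two values count as about the same.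

Where does the step lead? The ring closure has a reaction energy of -31.6 kcal/mol between the minima at the two ends of the path, in electronic energy at ωB97M-V/def2-TZVP//B3LYP-D3(BJ)/def2-SVP in the gas phase. It also has a reaction energy of -23.9 kcal/mol between the minima at the two ends of the path, in electronic energy at B3LYP-D3(BJ)/def2-SVP in the gas phase.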